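What can be read off the drawing before any number is asked for? The azide `N#CC[N:1]=[N+:6]=[N-:9]` carries a cyanomethyl group on N1, and its other two nitrogens, N6 and N9, bear no substituent. The cyano group stands on the methylene next to N1. The alkyne `C[C:2]#[C:4]c1ccc(Cl)cc1` has two different ends: a methyl group sits on C2 and a para-chlorophenyl ring on C4. Both partners are unsymmetrical, so they can meet in two orientations.

Path 1 is drawn as `N#CC[N:1]=[N+:6]=[N-:9].C[C:2]#[C:4]c1ccc(Cl)cc1>>C[c:2]1[n:1](CC#N)[n:6][n:9][c:4]1-c1ccc(Cl)cc1`: N1-C2 and N9-C4 form. Path 2 is drawn as `N#CC[N:1]=[N+:6]=[N-:9].C[C:2]#[C:4]c1ccc(Cl)cc1>>C[c:2]1[n:9][n:6][n:1](CC#N)[c:4]1-c1ccc(Cl)cc1`: N1-C4 and N9-C2 form. Each drawn product has a ring of five atoms, with the methyl group and the aryl ring on neighbouring ring carbons. On path 1 the nitrogen with the cyanomethyl group ends up beside the methyl-bearing carbon, and on path 2 beside the aryl-bearing carbon. What has to be known, then, is the height of each barrier from the same starting molecules.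

The forecaster reasoned that N1 would approach most readily the carbon bearing the smaller group. It reasoned that the methyl on C2 would be that group, and that N1 coming to C4 would force the aryl ring to twist. The forecaster argued that the cyano group would drain electron density from the azide, and that the alkyne would act as the donor. The forecaster thought that the aryl ring would push the larger coefficient of the alkyne's filled orbital onto C2, and, mistakenly, that the azide's empty orbital would sit mainly on N1, when in an azide that orbital is larger on the terminal nitrogen, here N9. From that mistaken premise, it reasoned that the orbital pairing would again bring N1 to C2 and N9 to C4. The forecaster expected that path 1 would have the lower barrier, and it judged that the margin would stay small.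

For the energies that answer this, unless something else is named, an energy here is an electronic energy at ωB97M-V/def2-TZVP on geometries from B3LYP-D3(BJ)/def2-SVP in the gas phase and a barrier is counted from the separated molecules. As to the order of the two barriers, the blind forecast that path 1 would have the lower barrier does not hold: the barrier in electronic energy above the separated molecules at ωB97M-V/def2-TZVP//B3LYP-D3(BJ)/def2-SVP in the gas phase on path 2, 18.5 kcal/mol, is lower than that on path 1, 20.6 kcal/mol. The blind forecast of 1.5 kcal/mol for the gap by which path 1 would lie below the other, both barriers taken in electronic energy above the separated molecules at ωB97M-V/def2-TZVP//B3LYP-D3(BJ)/def2-SVP in the gas phase, came out 3.6 kcal/mol too large.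

What is the gap itself? In the calculation, the barrier in electronic energy above the separated molecules at ωB97M-V/def2-TZVP//B3LYP-D3(BJ)/def2-SVP in the gas phase of path 2 lies 2.1 kcal/mol below that of path 1. Path 2 is favoured over path 1, of the paths computed.

What do the two saddle points look like? Before progress and charges are compared, the charges are IAO charges and the bond orders are of Wiberg's kind, in the IAO basis, at B3LYP-D3(BJ)/def2-SVP. The transition state is early in both paths.

How far has each new bond come on path 1? N1-C2 at the transition state of path 1, 2.23 Å, and N9-C4, 2.21 Å, are about the same. N9-C4 and N1-C2 are about equally far along at the transition state of path 1.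

The same question goes to path 2. N9-C2 at the transition state of path 2, 2.14 Å, is shorter than N1-C4, 2.25 Å. In terms of progress, N9-C2 and N1-C4 are about equally far along at the transition state of path 2.

Do the nitrogen ends carry different charges at the two saddle points? The two paths are about the same in the charge on N1 and the charge on N9, all at the transition state. C2 and C4 are the atoms still to ask about. Path 1 shows C2 with a charge of 0.01 e at the transition state of path 1 and C4 with a charge of -0.07 e. Path 2 shows C4 with a charge of -0.04 e at the transition state of path 2 and C2 with a charge of -0.02 e.

And the products: do the two ring products differ in energy? The reaction energy in electronic energy between the separate, relaxed molecules of the two sides at ωB97M-V/def2-TZVP//B3LYP-D3(BJ)/def2-SVP in the gas phase on path 1, -73.1 kcal/mol, and that on path 2, -72.2 kcal/mol, are about the same.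

One question remains: what happens to the pair of barriers with the method that supplied the geometries? The barrier in electronic energy above the separated molecules at B3LYP-D3(BJ)/def2-SVP in the gas phase on path 2, 12.9 kcal/mol, is lower than that on path 1, 15.0 kcal/mol.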